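Which bonds have to be made, and which broken, in this step: `O=C(c1cccc([C:9]#[N+:6][S-:4])c1)C(F)(F)F.N#C[C:5]#[C:7]C#N>>N#C[c:5]1[c:9](-c2cccc(C(=O)C(F)(F)F)c2)[n:6][s:4][c:7]1C#N`? The step drawn here, read from left to right, is a 1,3-dipolar cycloaddition of a nitrile sulfide to an alkyne. You have to make two bonds, C9-C5 and S4-C7, and you will find no bond that breaks outright. Start with the left side. What is the molecule carrying the dipole? It is a benzene ring with two substituents in a meta relation. One substituent is a ketone whose carbonyl carbon also bears a trifluoromethyl group. The other is the nitrile sulfide chain: C9 is bonded to the benzene ring and joined by a triple bond to N6, and N6 is bonded to S4. What charges do you see on that chain? N6 is drawn with a formal plus charge and S4 with a formal minus charge. Now take the partner, the alkyne. C5 and C7 are joined by a triple bond, and each of them carries a cyano group. What stands on the right side? You have one molecule, and it holds a new five-membered ring made of three carbons, one nitrogen and one sulfur. Walk along that ring from C5: the new bond leads to C9, then come N6 and S4, and the second new bond leads to C7, which closes back onto C5. C9-N6 and C5-C7, each drawn as a triple bond on the left, are drawn as ring bonds on the right. The product is drawn with no formal charges.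

The energies are electronic, in the gas phase; both levels are run on one set of geometries, from B3LYP-D3(BJ)/def2-SVP; a reaction energy is the difference between the separate, relaxed molecules of the two sides. This step's reaction energy is -67.9 kcal/mol at B3LYP/def2-SVP and -77.4 kcal/mol at B3LYP-D3(BJ)/def2-SVP; that is a shift of -9.5 kcal/mol. For this class (396 counted steps), shifts run from -10.6 kcal/mol to -7.0 kcal/mol in eight cases of ten, with a median of -8.8 kcal/mol; this step is among those counted and lies inside that span. For a further step of this class, the class's rule gives that step's reaction energy at B3LYP-D3(BJ)/def2-SVP as the one at B3LYP/def2-SVP less 8.8 kcal/mol, usually to within 1.8 kcal/mol, as far as that span reaches from the median; that margin is on the change of level alone. This step by the rule: -67.9 kcal/mol less 8.8 kcal/mol comes to -76.7 kcal/mol; the calculation at B3LYP-D3(BJ)/def2-SVP has -77.4 kcal/mol, 0.7 kcal/mol away, inside the margin.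

How often such an estimate holds was counted on some computed cases of the class; for further cases it may hold less often.

B3LYP-D3(BJ)/def2-SVP puts this step's reaction energy too high: on the same geometries ωB97M-V/def2-TZVP gives -89.3 kcal/mol.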